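As drawn, `C[C:4]#[N+:1][CH-:5][C:7](C#N)=[C:2](C)[CH3:6]>>C/[CH:4]=[N:1]/[CH:5]=[C:7](/C#N)[C:2](C)=[CH2:6]` has a methyl group on C4, a cyano group on C7, and two methyl groups on C2, one of them the carbon C6 that holds H6.

The step drawn here, read from left to right, is a [1,6] shift of hydrogen from a methyl group, cis to the dipole on the far carbon of the vinyl group, to the nitrile carbon of a C-vinyl nitrile ylide, giving a 2-azatriene.

The reactant runs from C4 through N1, C5 and C7 to C2, and on to C6. C4 is triply bonded to N1, and N1 carries the formal positive charge. C5 carries the formal negative charge and one hydrogen. C7 is double-bonded to C2. The product carries no formal charges. H6 passes from C6 to C4: H6-C6 breaks and H6-C4 forms. C6, a methyl carbon in the reactant, becomes a methylene end in the product, and C6-C2 rises to a double bond. C2-C7 drops to a single bond, and C7-C5 rises to a double bond. The triple bond at the nitrogen is drawn as a double bond in the product, where C4 holds the methyl group and the former H6.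

A solvent model enters by single points alone, on the geometries optimised in the gas phase; every barrier is taken from the reactant at its lowest located minimum; every barrier here is an electronic energy at B3LYP-D3(BJ)/def2-SVP. In a conductor-like polarizable continuum model of acetonitrile this step's barrier is 12.2 kcal/mol; in the SMD (solvation model based on density) continuum model of acetonitrile it is 12.7 kcal/mol: the change of model shifts the barrier by +0.5 kcal/mol. Across the 166 steps counted in this class, a median shift of +0.6 kcal/mol is found, and a span of +0.5 kcal/mol to +0.8 kcal/mol for eight of ten; this step belongs to those counted and lies at the lower edge of that span. Turning to a further step of this class, to get the barrier in the SMD model of acetonitrile, add 0.6 kcal/mol to the one in the conductor-like model of acetonitrile; the margin on that is 0.2 kcal/mol (so far does the span reach from its median); such a margin leaves each model's own error aside. This step's barrier by the rule is 12.2 kcal/mol plus 0.6 kcal/mol, which is 12.8 kcal/mol; in the SMD model of acetonitrile the calculation finds 12.7 kcal/mol; the two lie 0.1 kcal/mol apart, inside the margin; without the 0.6 kcal/mol of the rule the gap is 0.5 kcal/mol.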